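`COc1ccc([CH:8]=[N+:3]=[N-:4])cc1.FC(F)(F)C[C:5]#[CH:9]>>COc1ccc([C@@H:8]2[N:3]=[N:4][CH:9]=[C:5]2CC(F)(F)F)cc1`

`CC(C)(C)OC(=O)[CH:8]=[N+:3]=[N-:4].FC(F)(F)C[C:5]#[CH:9]>>CC(C)(C)OC(=O)[C@H:8]1[N:3]=[N:4][CH:9]=[C:5]1CC(F)(F)F`

Each of the two reactions drawn here, read from left to right, is a 1,3-dipolar cycloaddition of a diazo compound to an alkyne.

The single change between the two structures is the group on C8. In the 4-methoxyphenyl member C8 carries a benzene ring with a methoxy group para to C8; in the tert-butoxycarbonyl member C8 carries the carbonyl carbon of a tert-butyl ester. Each diazo compound also has a hydrogen on C8 and a chain of C8, N3 and N4, with the formal positive charge on N3 and the formal negative charge on N4. The partner in both reactions is one terminal alkyne: C9 carries a hydrogen, and C5 carries a methylene group that ends in a trifluoromethyl group. In both reactions two bonds form, C8-C5 and N4-C9, and none breaks. C8-N3 drops to a single bond, and C5-C9, a triple bond in the alkyne, is drawn as a double bond in the product. The changed group sits directly on C8, an atom that gains a bond. Each product is a five-membered ring of C8, N3, N4, C9 and C5, with N3 and N4 joined by a double bond and no formal charges. In that ring C8 has four different neighbours: hydrogen, the changed group, N3 and C5. The methylene group stays on C5.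

For either member a barrier is the height above the separated molecules; the kind of energy and the medium stay the same throughout: electronic energy, in the gas phase; each structure is the one optimised at B3LYP-D3(BJ)/def2-SVP, whatever the level of its energy; a gap is called only where it is larger than 1.0 kcal/mol.

For the 4-methoxyphenyl member the barrier at B3LYP/def2-SVP is 17.9 kcal/mol, for the tert-butoxycarbonyl member it is 20.9 kcal/mol; between the two lies a gap of 3.0 kcal/mol, the 4-methoxyphenyl member being the lower.

The barriers at B3LYP-D3(BJ)/def2-SVP are 9.3 kcal/mol for the 4-methoxyphenyl member and 12.4 kcal/mol for the tert-butoxycarbonyl member, a gap of 3.1 kcal/mol with the 4-methoxyphenyl member as the lower.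

Between B3LYP/def2-SVP and B3LYP-D3(BJ)/def2-SVP the two barriers move by -8.6 kcal/mol (the 4-methoxyphenyl member) and -8.5 kcal/mol (the tert-butoxycarbonyl member); the tert-butoxycarbonyl member's barrier less the 4-methoxyphenyl member's makes a gap of +3.0 kcal/mol before the change and of +3.1 kcal/mol after, a move of 0.1 kcal/mol.

For the 560 pairs counted in this class, which 484 reactions make up, the same change of level moves a barrier by 6.9 kcal/mol in the median and a pair's gap by 0.7 kcal/mol, sizes without sign; eight of ten gaps move by 1.8 kcal/mol or less; 401 of the pairs have a gap that is called at B3LYP/def2-SVP: at B3LYP-D3(BJ)/def2-SVP the order is kept in 318 of these, turned round in 18 and too close to call in 65; the class's count takes in this pair too.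

Turning to a further pair of the class, what the gap is at B3LYP/def2-SVP serves as the estimate at B3LYP-D3(BJ)/def2-SVP, and eight of ten stay within 1.8 kcal/mol of that; against a gap's 0.7 kcal/mol, a barrier's own median move is 6.9 kcal/mol: twice as much or more; none of these numbers says how accurate either level is.

The gap of this pair moves by 0.1 kcal/mol, which lies within the 1.8 kcal/mol that covers eight cases of ten; the order of the two holds, with the 4-methoxyphenyl member the lower at B3LYP/def2-SVP as at B3LYP-D3(BJ)/def2-SVP.

How often such an estimate holds was counted on some computed cases of the class; for further cases it may hold less often.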